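Start with the two anions as drawn. The cyclopentyl compound is `c1c[c:10]2c(cc1C1CCCC1)[c:3]([C:9](=[O:2])[O-:1])[n:6][o:8]2`, and the 4-cyanophenyl compound is `N#Cc1ccc(-c2cc[c:10]3c(c2)[c:3]([C:9](=[O:2])[O-:1])[n:6][o:8]3)cc1`. In both, the carboxylate carbon C9 hangs on C3, C3 is joined to N6, N6 is joined to O8, and O8 sits on the benzene carbon C10. The cyclopentyl case shows the change as drawn: `c1c[c:10]2c(cc1C1CCCC1)[c:3]([C:9](=[O:2])[O-:1])[n:6][o:8]2>>[O:2]=[C:9]=[O:1].c1c[c:10]([O-:8])c([C:3]#[N:6])cc1C1CCCC1`. Two bonds break, C9-C3 and N6-O8. Carbon dioxide leaves, and the benzene ring keeps a cyano group on one carbon and a negatively charged oxygen on the carbon beside it.

The one difference between the compounds is the group on the benzene ring, cyclopentyl in one and 4-cyanophenyl in the other. It stands on the ring carbon across from C10. That carbon is neither an atom that loses a bond nor a neighbour of one. The carboxylate, the ring nitrogen and the ring oxygen are drawn alike in both compounds.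

So the questions are plain. How high is each barrier, and how much does this remote group change it? What do the two breaking bonds look like at the top? Where does each reaction end?

For the energies, here the level is ωB97M-V/def2-TZVP//B3LYP-D3(BJ)/ma-def2-SVP (with p functions on hydrogen) in a conductor-like polarizable continuum model of acetonitrile, energies are told in electronic energy and a barrier is measured from the reactant at its lowest located minimum, save where something else is named; the geometries were optimised in that medium too. In the calculation, going from the 4-cyanophenyl member to the cyclopentyl member raises the barrier in electronic energy above the reactant at its lowest located minimum at ωB97M-V/def2-TZVP//B3LYP-D3(BJ)/ma-def2-SVP (with p functions on hydrogen) in a conductor-like polarizable continuum model of acetonitrile by 1.5 kcal/mol, from 27.7 kcal/mol to 29.2 kcal/mol.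

Now the transition states. The group stands opposite C10, and C10 carries O8. The bond to watch is N6-O8, with C9-C3 beside it at the other end of the departing carboxylate. How long is each one? The cyclopentyl member shows C9-C3 at 1.81 Å and N6-O8 at 2.14 Å at the transition state of the cyclopentyl member. The 4-cyanophenyl member shows C9-C3 at 1.79 Å and N6-O8 at 2.11 Å at the transition state of the 4-cyanophenyl member.

For the progress of each bond, bond orders are Wiberg bond orders in the IAO basis, at B3LYP-D3(BJ)/ma-def2-SVP (with p functions on hydrogen). Has either bond moved on with the change of group? The two members are about the same in the C9-C3 distance, the share of its change in bond order that C9-C3 has made and the share of its change in bond order that N6-O8 has made, all at the transition state.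

Which of the two bonds has come further within each structure? At the transition state of the cyclopentyl member, C9-C3 is less advanced than N6-O8, and N6-O8 is further along than C9-C3 at the transition state of the 4-cyanophenyl member. As for the place of the saddle point along the path, the transition state is central in both members.

Then the end of the step, with carbon dioxide gone and the cyano group in place. The reaction energy in electronic energy between the separate, relaxed molecules of the two sides at ωB97M-V/def2-TZVP//B3LYP-D3(BJ)/ma-def2-SVP (with p functions on hydrogen) in a conductor-like polarizable continuum model of acetonitrile for the 4-cyanophenyl member, -23.9 kcal/mol, is lower than that for the cyclopentyl member, -21.3 kcal/mol.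

The method that optimised the structures has barriers of its own to set beside these: the barrier in electronic energy above the reactant at its lowest located minimum at B3LYP-D3(BJ)/ma-def2-SVP (with p functions on hydrogen) in a conductor-like polarizable continuum model of acetonitrile for the cyclopentyl member, 21.4 kcal/mol, is higher than that for the 4-cyanophenyl member, 19.5 kcal/mol.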